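`CN1[CH2:9][C:2](c2ccccc2Cl)=[C:5](C)[CH2:6]1>>Cn1[cH:9][c:2](-c2ccccc2Cl)[c:5](C)[cH:6]1.[H][H]`

`CN1[CH2:9][C:2](c2ccc([N+](=O)[O-])cc2)=[C:5](C)[CH2:6]1>>Cn1[cH:9][c:2](-c2ccc([N+](=O)[O-])cc2)[c:5](C)[cH:6]1.[H][H]`

Each of the two reactions drawn here, read from left to right, is a loss of dihydrogen from a five-membered ring (a 1,4-elimination across the ring).

Both reactions start from a dihydropyrrole. The ring nitrogen carries a methyl group and is bonded to the two methylene carbons C9 and C6, while C2 and C5 are joined by the ring double bond, and C5 bears a second methyl group. In both reactions, H9-C9 and C6-H6 break and H9-H6 forms, which joins one hydrogen from each methylene carbon into dihydrogen. Within the ring, C2-C5 drops to a single bond, and C9-C2 and C5-C6 each rise to a double bond.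

One group differs between the two members: the aryl group on C2. The 2-chlorophenyl member has chlorine on the phenyl carbon adjacent to the point of attachment, and the 4-nitrophenyl member has a nitro group on the phenyl carbon opposite that point. C2 gives up no hydrogen. It is bonded directly to C9, from which H9 departs, and it is an end of both C9-C2 and C2-C5. The chlorine and the nitro group stand on the phenyl ring, off the five-membered ring itself.

Besides dihydrogen, each reaction gives a pyrrole with the methyl group still on nitrogen, the other methyl group on C5 and the aryl group on C2: `Cc1cn(C)cc1-c1ccccc1Cl` from the 2-chlorophenyl member and `Cc1cn(C)cc1-c1ccc([N+](=O)[O-])cc1` from the 4-nitrophenyl member.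

The geometries come from B3LYP-D3(BJ)/def2-SVP for both kinds of energy, the harmonic frequencies from the same level; the barriers are given at B3LYP-D3(BJ)/def2-SVP, in the gas phase, all of them; two barriers that lie 1.0 kcal/mol or less apart count as too close to call; either member's barrier starts from the reactant at its lowest located minimum; for the free energies every molecule counts as an ideal gas at 1 atm and 298.15 K.

In electronic energy, the 2-chlorophenyl member has a barrier of 45.8 kcal/mol and the 4-nitrophenyl member one of 45.3 kcal/mol: 0.5 kcal/mol apart, and so too close to call.

The 2-chlorophenyl member comes to a barrier of 42.3 kcal/mol in free energy, the 4-nitrophenyl member to one of 41.2 kcal/mol; the 4-nitrophenyl member's is the lower by 1.1 kcal/mol.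

The barriers move by -3.5 kcal/mol for the 2-chlorophenyl member and by -4.1 kcal/mol for the 4-nitrophenyl member between electronic energy and free energy: the gap (the 4-nitrophenyl member's barrier less the 2-chlorophenyl member's) goes from -0.5 kcal/mol to -1.1 kcal/mol and so moves by 0.6 kcal/mol.

Over 213 counted pairs, made of 178 reactions of this class, a gap moves by 0.3 kcal/mol in the median where a barrier moves by 4.1 kcal/mol (sizes alone), and by 0.6 kcal/mol or less in eight pairs of ten; 60 of the pairs have a gap that is called in electronic energy: in free energy the order is kept in 41 of these, turned round in none and too close to call in 19; this pair is among those counted.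

As for a further pair of this class, the estimate of the gap in free energy is the gap in electronic energy, to within 0.6 kcal/mol in eight cases of ten; against a gap's 0.3 kcal/mol, a barrier's own median move is 4.1 kcal/mol: twice as much or more; none of these numbers says how accurate the harmonic treatment is.

This pair's gap moves by 0.6 kcal/mol, within the allowance of 0.6 kcal/mol; too close to call in electronic energy, the pair's order is called in free energy: the 4-nitrophenyl member has the lower barrier.

How often such an estimate holds was counted on some computed cases of the class; for further cases it may hold less often.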